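`C[C:2](C)=[S+:7][O-:9].C[C:6]#[C:3]c1ccccc1F`

Two methyl groups sit on C2, and C2 is doubly bonded to S7, which bears O9; the formal charges are positive on S7 and negative on O9. In the alkyne partner, C6 carries a methyl group and C3 carries a phenyl ring with fluorine on the ortho position. The step as drawn is `C[C:2](C)=[S+:7][O-:9].C[C:6]#[C:3]c1ccccc1F>>C[C:2]1(C)[S:7][O:9][C:6](C)=[C:3]1c1ccccc1F`. As drawn, from left to right, this step is a 1,3-dipolar cycloaddition of a sulfine (a thiocarbonyl oxide) to an alkyne.

Two bonds form, C2-C3 and O9-C6. C2-S7 drops to a single bond, and C3-C6, drawn as a triple bond in the alkyne, stands as a double bond in the product. The product contains a five-membered ring made of C2, S7, O9, C6 and C3, and the methyl groups of C2 stay on that carbon. At the saddle point, the reacting atoms form a ring of five atoms.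

The saddle point and the minima on both sides were optimised at B3LYP-D3(BJ)/def2-SVP, and each further level is a single point on those geometries. The level is B3LYP-D3(BJ)/def2-SVP in the gas phase and the energies are given in electronic energy, unless something else is named; a barrier is counted from the separated molecules. What barrier does each level give for this saddle point, and how far apart do the numbers stand?

Of the four further levels, two share the basis set of the geometry's own level, so these come first. In electronic energy in the gas phase, the change from B3LYP-D3(BJ)/def2-SVP to B3LYP/def2-SVP//B3LYP-D3(BJ)/def2-SVP raises the barrier, counted from the separated molecules, by 11.6 kcal/mol. In electronic energy in the gas phase, the change from B3LYP-D3(BJ)/def2-SVP to PBE0-D3(BJ)/def2-SVP//B3LYP-D3(BJ)/def2-SVP moves the barrier, counted from the separated molecules, by 0.2 kcal/mol, which counts as about the same. The remaining two levels each bring a basis set of their own. In electronic energy in the gas phase, the change from B3LYP-D3(BJ)/def2-SVP to M06-2X/6-311+G(d,p)//B3LYP-D3(BJ)/def2-SVP raises the barrier, counted from the separated molecules, by 4.9 kcal/mol. In electronic energy in the gas phase, the change from B3LYP-D3(BJ)/def2-SVP to ωB97M-V/def2-TZVP//B3LYP-D3(BJ)/def2-SVP raises the barrier, counted from the separated molecules, by 10.5 kcal/mol.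

Now the barriers themselves, in the same order of levels. The geometry's own level supplies the reference, a barrier in electronic energy above the separated molecules at B3LYP-D3(BJ)/def2-SVP in the gas phase that comes to 12.0 kcal/mol. The first single point returns a barrier in electronic energy above the separated molecules at B3LYP/def2-SVP//B3LYP-D3(BJ)/def2-SVP in the gas phase that comes to 23.6 kcal/mol. The second gives a barrier in electronic energy above the separated molecules at PBE0-D3(BJ)/def2-SVP//B3LYP-D3(BJ)/def2-SVP in the gas phase that comes to 11.8 kcal/mol. The third yields a barrier in electronic energy above the separated molecules at M06-2X/6-311+G(d,p)//B3LYP-D3(BJ)/def2-SVP in the gas phase that comes to 16.9 kcal/mol. The fourth comes out with a barrier in electronic energy above the separated molecules at ωB97M-V/def2-TZVP//B3LYP-D3(BJ)/def2-SVP in the gas phase that comes to 22.5 kcal/mol.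

What reaction energy belongs to each level, once the product has relaxed? The geometry's own level assigns the step a -57.0 kcal/mol reaction energy in electronic energy between the separate, relaxed molecules of the two sides at B3LYP-D3(BJ)/def2-SVP in the gas phase. The single points, taken in the same order, begin with a -45.7 kcal/mol reaction energy in electronic energy between the separate, relaxed molecules of the two sides at B3LYP/def2-SVP//B3LYP-D3(BJ)/def2-SVP in the gas phase and a -63.7 kcal/mol reaction energy in electronic energy between the separate, relaxed molecules of the two sides at PBE0-D3(BJ)/def2-SVP//B3LYP-D3(BJ)/def2-SVP in the gas phase. Then come a -56.9 kcal/mol reaction energy in electronic energy between the separate, relaxed molecules of the two sides at M06-2X/6-311+G(d,p)//B3LYP-D3(BJ)/def2-SVP in the gas phase and a -47.8 kcal/mol reaction energy in electronic energy between the separate, relaxed molecules of the two sides at ωB97M-V/def2-TZVP//B3LYP-D3(BJ)/def2-SVP in the gas phase.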